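`Br[C:2]#[N+:8][O-:3].O=C1C=CC(=O)[CH:6]=[C:4]1F`

In all four members the nitrile oxide carbon C2 carries a bromine atom and is bonded to N8, which carries the oxygen O3. On the partner ring the reacting double bond joins C4 and C6: C6 bears a hydrogen atom, C4 bears the group that varies, and each of these two carbons has a ring carbonyl carbon as a neighbour. The dipole is `[O-][N+]#CBr` throughout, and the fluoro member stands for the whole series with `Br[C:2]#[N+:8][O-:3].O=C1C=CC(=O)[CH:6]=[C:4]1F>>O=C1C=CC(=O)[C@@H:6]2[O:3][N:8]=[C:2](Br)[C@:4]12F`. C2-C4 and O3-C6 form, C2-N8 drops from a triple to a double bond, and C4-C6 drops to a single bond. The atoms C2, N8, O3, C6 and C4 make up a ring of five atoms at the transition state in every member. The second carbon-carbon double bond of the partner ring stays outside the reacting atoms. In each product C4 is a ring-fusion carbon bonded to the varied group, C2, C6 and a ring carbonyl carbon, while C6 keeps its hydrogen atom and is bonded to O3.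

The members differ only in what stands on C4. The fluoro member `O=C1C=CC(=O)C(F)=C1` has a halogen atom bonded directly to that carbon, the acetyl member `CC(=O)C1=CC(=O)C=CC1=O` has a carbonyl carbon bearing a methyl group, and the bromo member `O=C1C=CC(=O)C(Br)=C1` and the chloro member `O=C1C=CC(=O)C(Cl)=C1` again have a halogen atom. The fluoro, bromo and chloro members form one group as drawn, and the acetyl member stands apart from them.

The forecaster reasoned that the group on C4 would govern the barrier mainly through how strongly it pulls electron density out of the reacting double bond. The forecaster judged that the acetyl group would be the strongest activator in the set. Its conjugation should lower the empty orbital of the quinone and polarize the double bond toward C6, where the oxygen end of the dipole would want to go. The forecaster thought that the three halogens would withdraw inductively and also give density back by lone-pair donation. Fluorine was expected to be the strongest lone-pair donor and the poorest activator. Bromine was expected to be the weakest donor and the most polarizable of the three. Chlorine should stand between the two, slightly behind bromine. The forecaster concluded that the barriers would rise from the acetyl member through the bromo and chloro members to the fluoro member.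

What follows is electronic energy at ωB97M-V/def2-TZVP on geometries from B3LYP-D3(BJ)/def2-SVP in the gas phase wherever nothing else is named, with each barrier counted from the separated molecules. Now the barriers. The blind forecast that the barriers would rise in the order the acetyl member, the bromo member, the chloro member and the fluoro member holds as far as the calculation tells them apart: in rising order of the barrier in electronic energy above the separated molecules at ωB97M-V/def2-TZVP//B3LYP-D3(BJ)/def2-SVP in the gas phase: the acetyl member, 5.6 kcal/mol; the bromo member, 9.3 kcal/mol, and the chloro member, 10.0 kcal/mol, about the same; the fluoro member, 11.2 kcal/mol. The four members cover a range of 5.6 kcal/mol between the lowest and the highest value of the barrier in electronic energy above the separated molecules at ωB97M-V/def2-TZVP//B3LYP-D3(BJ)/def2-SVP in the gas phase in the series.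

Does the reaction energy go along with the barrier? In rising order of the reaction energy in electronic energy between the separate, relaxed molecules of the two sides at ωB97M-V/def2-TZVP//B3LYP-D3(BJ)/def2-SVP in the gas phase: the acetyl member, -47.3 kcal/mol; the bromo member, -44.5 kcal/mol, and the fluoro member, -43.9 kcal/mol, and the chloro member, -43.5 kcal/mol, about the same.

Next comes the C2-C4 distance at the transition state. The optimised structures have C2-C4 at 2.16 Å at the transition state of the fluoro member and C2-C4 at 2.26 Å at the transition state of the acetyl member. The two other members have C2-C4 at 2.20 Å at the transition state of the bromo member and C2-C4 at 2.19 Å at the transition state of the chloro member.

Bond orders give a second measure of progress along the path. The bond orders are of Wiberg's kind, in the IAO basis and the charges are IAO charges, at B3LYP-D3(BJ)/def2-SVP. The transition state is early in all four members. On average the two forming bonds stand at 29% of their change in bond order at the transition state of the fluoro member, and on average the two forming bonds stand at 27% of their change in bond order at the transition state of the acetyl member. On average the two forming bonds stand at 28% of their change in bond order at the transition state of the bromo member, and on average the two forming bonds stand at 29% of their change in bond order at the transition state of the chloro member. How evenly the two new bonds change is given by the synchronicity. The calculation assigns a synchronicity of 0.90 at the transition state of the fluoro member and a synchronicity of 0.96 at the transition state of the acetyl member. The two other members come with a synchronicity of 0.95 at the transition state of the bromo member and a synchronicity of 0.94 at the transition state of the chloro member. At the transition state of the acetyl member, O3-C6 and C2-C4 are about equally far along.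

That leaves the two ring carbons of the reacting double bond. Does the charge on C4 go along with the barrier? In rising order of the charge on C4 at the transition state: the bromo member, -0.12 e, and the acetyl member, -0.11 e, about the same; the chloro member, -0.06 e; the fluoro member, 0.24 e. Among the four members, in every pair that differs in both, the lower barrier in electronic energy above the separated molecules at ωB97M-V/def2-TZVP//B3LYP-D3(BJ)/def2-SVP in the gas phase goes with the more negative charge on C4 at the transition state; in one further pair the barrier differs though that charge does not. Now the charge on C6. In rising order of the charge on C6 at the transition state: the fluoro member, -0.17 e; the chloro member, -0.14 e, and the bromo member, -0.13 e, about the same; the acetyl member, -0.09 e. Among the four members, in every pair that differs in both, the lower barrier in electronic energy above the separated molecules at ωB97M-V/def2-TZVP//B3LYP-D3(BJ)/def2-SVP in the gas phase goes with the less negative charge on C6 at the transition state.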